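`[CH:5]#[N+:8][S-:7].N#CC[N:3]=[CH2:9]>>N#CC[N:3]1[CH:5]=[N:8][S:7][CH2:9]1`

`N#CC[C:5]#[N+:8][S-:7].N#CC[N:3]=[CH2:9]>>N#CC[C:5]1=[N:8][S:7][CH2:9][N:3]1CC#N`

One class holds both reactions shown: taken from left to right as drawn, either one is a 1,3-dipolar cycloaddition of a nitrile sulfide to an imine.

The hydrogen member and the cyanomethyl member use the same imine: N3 carries a cyanomethyl group and is double-bonded to the methylene end C9. On the left-hand side of each, that imine stands beside a nitrile sulfide, a chain of C5, N8 and S7 with a triple bond from C5 to N8, a plus charge on N8 and a minus charge on S7. In the hydrogen member, C5 of this partner bears a hydrogen atom; in the cyanomethyl member, it bears a cyanomethyl group. Each right-hand side is one neutral molecule, a five-membered ring of two carbons, two nitrogens and one sulfur. In both members the product has two bonds that the left-hand side lacks: C5-N3 and S7-C9. Nothing breaks outright. C5-N8 is triple on the left and double on the right, and N3-C9 is double on the left and single on the right. The group that changes sits directly on C5, an atom whose bonds change, on both sides: on the left at the carbon end of the nitrile sulfide, on the right on the ring carbon between N3 and N8.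

What is compared throughout is the electronic reaction energy in the gas phase; lower means more negative or less positive, and a lower member is named only where the two differ by more than 1.0 kcal/mol; both reaction energies are defined alike: the difference between the separate, relaxed molecules of the two sides, with the left-hand side subtracted; reactants and products keep the structures optimised at B3LYP-D3(BJ)/def2-SVP, at whichever level their energy is computed.

At B3LYP-D3(BJ)/def2-SVP, -46.4 kcal/mol is computed as the reaction energy of the hydrogen member, -50.3 kcal/mol as that of the cyanomethyl member: the cyanomethyl member is lower in reaction energy by 3.9 kcal/mol.

The reaction energies at ωB97M-V/def2-TZVP are -51.0 kcal/mol (the hydrogen member) and -55.8 kcal/mol (the cyanomethyl member); the two differ by 4.8 kcal/mol, with the cyanomethyl member the lower.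

The difference, the cyanomethyl member's reaction energy less the hydrogen member's, is itself a reaction energy: that of a formal exchange, the cyanomethyl member's reaction run forwards and the hydrogen member's run backwards.

On going from B3LYP-D3(BJ)/def2-SVP to ωB97M-V/def2-TZVP the reaction energy of the hydrogen member shifts by -4.6 kcal/mol, the one of the cyanomethyl member by -5.5 kcal/mol: the difference goes from -3.9 kcal/mol to -4.8 kcal/mol, a change of 0.9 kcal/mol.

For this class the count runs over 67 pairs, which draw on 56 reactions: 0.7 kcal/mol is the median size of a difference's change, 5.4 kcal/mol that of a reaction energy's shift; in eight pairs out of ten the change is 1.4 kcal/mol or less; a lower member is named at B3LYP-D3(BJ)/def2-SVP in 51 pairs; at ωB97M-V/def2-TZVP that member stays lower in 49, gives way in none, and the call is too close in 2; that count includes this pair.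

Given a further pair from this class, carry the difference at B3LYP-D3(BJ)/def2-SVP over unchanged; eight times out of ten the difference at ωB97M-V/def2-TZVP lies within 1.4 kcal/mol of that; of the 51 ranked pairs the ranking survives in 49; single reaction energies are shifted at least twice as much, 5.4 kcal/mol against 0.7 kcal/mol in the median; agreement between the two settings is counted; the accuracy of either level is a separate matter.

Held against that rule, this pair's difference changes by 0.9 kcal/mol, within the rule's 1.4 kcal/mol; the ranking is the same both times: the cyanomethyl member lies lower at B3LYP-D3(BJ)/def2-SVP and at ωB97M-V/def2-TZVP.

How often such an estimate holds was counted on some computed cases of the class; for further cases it may hold less often.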